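This case concerns two computed paths and their transition states, and the discussion stays with them. Both paths begin from the same pair of molecules, the azide `CS(=O)(=O)[N:6]=[N+:8]=[N-:5]` and the alkene `C/[CH:2]=[CH:7]/[N+](=O)[O-]`, and both end in a ring of five atoms. In the azide, a methylsulfonyl group is attached to N6, N8 stands in the middle of the nitrogen chain and N5 is the free terminal nitrogen. In the alkene, C2 carries a methyl group and C7 carries the nitro group. Each carbon of the alkene also carries one hydrogen, and each takes on one end of the azide in the ring. The three nitrogens stay linked in a chain on both paths, and the two carbons stay linked to each other. N6-N8 drops to a single bond on both paths, and the carbon-carbon double bond between C2 and C7 drops to a single bond.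

The two paths part on one matter, the pairing of the ends. On the nitro-bearing carbon at substituted nitrogen path, drawn as `CS(=O)(=O)[N:6]=[N+:8]=[N-:5].C/[CH:2]=[CH:7]/[N+](=O)[O-]>>CS(=O)(=O)[N:6]1[N:8]=[N:5][C@@H:2](C)[C@@H:7]1[N+](=O)[O-]`, N6-C7 forms and N5-C2 forms. On the nitro-bearing carbon at terminal nitrogen path, drawn as `CS(=O)(=O)[N:6]=[N+:8]=[N-:5].C/[CH:2]=[CH:7]/[N+](=O)[O-]>>CS(=O)(=O)[N:6]1[N:8]=[N:5][C@@H:7]([N+](=O)[O-])[C@@H:2]1C`, N6-C2 forms and N5-C7 forms. Walking round the product `C[C@@H:2]1[N:5]=[N:8][N:6](S(C)(=O)=O)[C@H:7]1[N+](=O)[O-]` from N6, one meets N8, N5, C2 and C7 in turn, with the nitro-bearing carbon bonded to the nitrogen that holds the sulfonyl group. Walking round the product `C[C@H:2]1[C@H:7]([N+](=O)[O-])[N:5]=[N:8][N:6]1S(C)(=O)=O` from N6, one meets N8, N5, C7 and C2 in turn, with the nitro-bearing carbon bonded to the terminal nitrogen of the azide and the methyl-bearing carbon bonded to N6.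

Three matters are open. How far has each new bond come at each transition state? How high is each barrier? And how do the two products compare in energy?

Each transition state holds the reacting atoms in a ring of five atoms. For the progress of the new bonds, the bond orders are of Wiberg's kind, in the IAO basis, at B3LYP-D3(BJ)/def2-SVP. Take the pairing of N6 with C7 and N5 with C2: N6-C7 has made 34% of its change in bond order at the transition state of the nitro-bearing carbon at substituted nitrogen path, and N5-C2 has made 44% of its change in bond order. The other pairing, N6 with C2 and N5 with C7, comes with its own figures: N6-C2 has made 41% of its change in bond order at the transition state of the nitro-bearing carbon at terminal nitrogen path, and N5-C7 has made 32% of its change in bond order. As for the position of these saddle points between reactants and products, the transition state is early in both paths. Set side by side, the two paths are about the same in the mean share of their change in bond order that the two forming bonds have made and the synchronicity, all at the transition state.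

The energies come next, and they need one convention: unless the sentence names something else, read every energy as electronic energy at ωB97M-V/def2-TZVP on geometries from B3LYP-D3(BJ)/def2-SVP in the gas phase and every barrier as measured from the separated molecules. Between the two transition states, going from the nitro-bearing carbon at substituted nitrogen path to the nitro-bearing carbon at terminal nitrogen path lowers the barrier in electronic energy above the separated molecules at ωB97M-V/def2-TZVP//B3LYP-D3(BJ)/def2-SVP in the gas phase by 4.0 kcal/mol, from 21.0 kcal/mol to 17.0 kcal/mol. In the terms of this calculation, the nitro-bearing carbon at terminal nitrogen path is favoured over the nitro-bearing carbon at substituted nitrogen path, of the paths computed.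

The two products are isomers with the same ring atoms, and they differ in where the nitro group and the methyl group stand relative to N6. For these two products, the reaction energy in electronic energy between the separate, relaxed molecules of the two sides at ωB97M-V/def2-TZVP//B3LYP-D3(BJ)/def2-SVP in the gas phase on the nitro-bearing carbon at terminal nitrogen path, -26.6 kcal/mol, is higher than that on the nitro-bearing carbon at substituted nitrogen path, -30.6 kcal/mol. Among the energies that come with the optimised geometries themselves, the barrier in electronic energy above the separated molecules at B3LYP-D3(BJ)/def2-SVP in the gas phase on the nitro-bearing carbon at substituted nitrogen path, 12.5 kcal/mol, is higher than that on the nitro-bearing carbon at terminal nitrogen path, 9.8 kcal/mol.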